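Which way round does this azide add to the alkyne, and how high is the barrier for each orientation?

Good question, and the place to begin is the drawing. In the azide `C[N:6]=[N+:5]=[N-:3]` a methyl group stands on N6 at one end of the chain, N5 is the middle nitrogen, and N3 at the other end carries no group at all. In the alkyne `c1ccc(C[C:4]#[CH:2])nc1` the triple bond joins C2 and C4. C2 is the terminal carbon and carries a hydrogen. C4 carries a methylene group, and that methylene group links it to a pyridine ring. So each partner has one substituted end and one bare end.

Two ends on each side give two ways of joining them. The first way joins substituted carbon to substituted nitrogen: `C[N:6]=[N+:5]=[N-:3].c1ccc(C[C:4]#[CH:2])nc1>>C[n:6]1[n:5][n:3][cH:2][c:4]1Cc1ccccn1`. Here N6-C4 and N3-C2 form. The second way joins substituted carbon to terminal nitrogen: `C[N:6]=[N+:5]=[N-:3].c1ccc(C[C:4]#[CH:2])nc1>>C[n:6]1[n:5][n:3][c:4](Cc2ccccn2)[cH:2]1`. Here N6-C2 and N3-C4 form. Either way, the product has a five-membered ring holding three nitrogens in a row and two carbons. In the first product the methyl group and the pyridylmethyl arm stand on neighbouring ring atoms. In the second, C2 lies between N6 and C4, and the two groups stand apart.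

What would one guess from these structures alone? The forecaster reasoned that neither partner carried a strongly polarizing group on the reacting atoms. The forecaster thought that the two partners would be close to electronically matched. The forecaster argued that orbital matching would give a slight edge to the pairing of N3 with C2 and N6 with C4. The forecaster reasoned that the same pairing would put the methyl group next to the arm, and that this closeness would count against it. The forecaster judged that neither effect would dominate. The forecaster expected that the two barriers would come out effectively the same, with a slight gap between them.

Unless something else is named, barriers are counted from the separated molecules and given in electronic energy, in the gas phase, at ωB97M-V/def2-TZVP//B3LYP-D3(BJ)/def2-SVP. The blind forecast that the two barriers would come out about the same does not hold: the barrier in electronic energy above the separated molecules at ωB97M-V/def2-TZVP//B3LYP-D3(BJ)/def2-SVP in the gas phase on the substituted carbon at substituted nitrogen path, 18.7 kcal/mol, is lower than that on the substituted carbon at terminal nitrogen path, 20.4 kcal/mol. As to the size of the gap, the blind forecast of 0.5 kcal/mol for the gap between the two barriers in electronic energy above the separated molecules at ωB97M-V/def2-TZVP//B3LYP-D3(BJ)/def2-SVP in the gas phase came out 1.2 kcal/mol too small.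

In the calculation, the substituted carbon at substituted nitrogen path is favoured over the substituted carbon at terminal nitrogen path, of the paths computed. Stated as a single figure, the barrier in electronic energy above the separated molecules at ωB97M-V/def2-TZVP//B3LYP-D3(BJ)/def2-SVP in the gas phase of the substituted carbon at substituted nitrogen path lies 1.7 kcal/mol below that of the substituted carbon at terminal nitrogen path.

Now let us go to the transition states that stand behind those barriers. By bond order is meant the Wiberg bond order in the IAO basis, by charge the IAO charge, at B3LYP-D3(BJ)/def2-SVP. The transition state is early in both paths. Take the two new bonds of each orientation in turn: N3-C2 and N6-C4 are about equally far along at the transition state of the substituted carbon at substituted nitrogen path, and N6-C2 and N3-C4 are about equally far along at the transition state of the substituted carbon at terminal nitrogen path. The two paths are about the same in the mean share of their change in bond order that the two forming bonds have made, the charge on N6, the charge on N3 and the synchronicity, all at the transition state.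

Next come the two alkyne carbons. The calculation has C4 with a charge of -0.01 e at the transition state of the substituted carbon at substituted nitrogen path beside C2 with a charge of -0.23 e. The other orientation has C4 with a charge of -0.04 e at the transition state of the substituted carbon at terminal nitrogen path beside C2 with a charge of -0.21 e.

Turning to the two products, the reaction energy in electronic energy between the separate, relaxed molecules of the two sides at ωB97M-V/def2-TZVP//B3LYP-D3(BJ)/def2-SVP in the gas phase on the substituted carbon at terminal nitrogen path, -75.8 kcal/mol, and that on the substituted carbon at substituted nitrogen path, -76.0 kcal/mol, are about the same.

Finally, set the same two transition states side by side once more: the barrier in electronic energy above the separated molecules at B3LYP-D3(BJ)/def2-SVP in the gas phase on the substituted carbon at substituted nitrogen path, 12.2 kcal/mol, is lower than that on the substituted carbon at terminal nitrogen path, 14.9 kcal/mol.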